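Notes to self, the step as drawn: `FC(F)[C:3]1=[CH:8][C@@H:6](c2ccccc2)[N:7]=[N:9][CH2:1]1>>FC(F)[C:3](/[CH:8]=[CH:6]/c1ccccc1)=[CH2:1].[N:7]#[N:9]`.

The first thing the forecaster thought was that the six-membered ring with its azo linkage should unravel in one cycle of six moving electrons. Reading the drawing, the ring runs C1, C3, C8, C6, N7, N9. C8-C3 is drawn double, and N7 and N9 share a double bond. C6 carries the phenyl group, and C3 carries the difluoromethyl group. On the product side, C6-C8 and C3-C1 are drawn double and C8-C3 single, next to a free nitrogen molecule with N7-N9 drawn triple. C6-N7 and C1-N9 break.

The forecaster reasoned that losing molecular nitrogen and gaining a conjugated diene capped by phenyl should supply an enormous driving force. A step like that should reach a transition state resembling the reactant more than the products, with both breaking bonds only moderately stretched. The forecaster reasoned that a p orbital developing on C6 would spread into the phenyl ring, so that C6-N7 should stretch well beyond C1-N9. C1 is a bare methylene. The forecaster expected C1-N9 to stay shorter for want of that help. The forecaster thought that nitrogen loss should pull the barrier down, and it reasoned that weakening two sigma bonds at once should push the other way.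

As drawn, from left to right, this step is a retro-Diels-Alder loss of dinitrogen from a 3,6-dihydropyridazine to a diene. The path has a single stage.

Start with the ring in the reactant, where the calculation has a C6-N7 distance of 1.53 Å at the reactant end of the path and a C1-N9 distance of 1.50 Å. The saddle point comes with a single imaginary frequency of 390i cm-1. The phenyl-bearing end of the ring shows a C6-N7 distance of 1.96 Å at the transition state, and the forecast of 2.25 Å for C6-N7 was 0.29 Å too long. The methylene end of the ring shows a C1-N9 distance of 1.66 Å, and the forecast of 1.95 Å for C1-N9 was 0.29 Å too long. Side by side, C1-N9 at the transition state, 1.66 Å, is shorter than C6-N7, 1.96 Å. Now the motion at that point: of the stretching of the two breaking bonds in the imaginary mode, C6-N7 makes up 63%.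

Next, the electrons. The charges are IAO charges and the bond orders are of Wiberg's kind, in the IAO basis, at B3LYP-D3(BJ)/def2-SVP. The two breaking bonds stand at C6-N7 with a bond order of 0.51 at the transition state and C1-N9 with a bond order of 0.73. The nitrogen pair has N9-N7 with a bond order of 2.32. Along the carbon chain the optimised structure carries C6-C8 with a bond order of 1.25, C3-C1 with a bond order of 1.16 and C8-C3 with a bond order of 1.58. For C6 the charges read -0.05 e on C6 at the reactant end of the path and -0.10 e on C6 at the transition state. For N9 the pair is -0.08 e on N9 at the reactant end of the path and -0.03 e on N9 at the transition state.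

How far along is the saddle point? C6-N7 has covered 44% of the way to its product bond order, and C1-N9 has covered 23% of the way to its product bond order. The two breaking bonds have made 34% of their change in bond order on average. On the position along the path, the blind forecast that the transition state would be early holds: the transition state is early.

Now the energies. What follows is enthalpy at ωB97M-V/def2-TZVP on geometries from B3LYP-D3(BJ)/def2-SVP in the gas phase wherever nothing else is named, with each barrier counted from the minimum at the reactant end of the path. The balance of the step is a reaction energy of -39.0 kcal/mol in enthalpy between the minima at the two ends of the path at ωB97M-V/def2-TZVP//B3LYP-D3(BJ)/def2-SVP in the gas phase. The barrier in enthalpy above the minimum at the reactant end of the path in the gas phase, always with the saddle point and the minima on both sides as optimised at B3LYP-D3(BJ)/def2-SVP, comes to 4.8 kcal/mol at B3LYP-D3(BJ)/def2-SVP, 3.9 kcal/mol at B3LYP/6-31G(d), 7.9 kcal/mol at M06-2X/6-311+G(d,p), 9.0 kcal/mol at ωB97X-D/def2-TZVP and 9.2 kcal/mol at ωB97M-V/def2-TZVP. The blind forecast of 25.0 kcal/mol for the barrier in enthalpy above the minimum at the reactant end of the path at ωB97M-V/def2-TZVP//B3LYP-D3(BJ)/def2-SVP in the gas phase was 15.8 kcal/mol too high.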